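What path does the reaction `C[C@:8](N)([OH:4])[CH:5]=O>>C[C:8](N)=[O:4].O=[CH2:5]` follow, and how high is its barrier?

The answer starts from the drawn structures. C8 of the reactant carries a methyl group, an amino group, the hydroxyl oxygen O4 and the formyl carbon C5, and O4 bears H4. On the product side stand an amide, with C8 and O4 as its carbonyl, and formaldehyde, which holds C5 and H4. Reading the two sides against each other, C5-H4 forms, O4-H4 and C8-C5 break, and C8-O4 rises to a double bond. H4, O4, C8 and C5 are the reacting atoms, and they form a ring of four atoms at the transition state.

From these structures one would expect a demanding hydrogen shift, since H4 would have to bridge an oxygen and a carbon held one atom apart in that ring. The forecaster reasoned that poor orbital alignment in a ring of this size would add to the cost. It reasoned that the amino group on C8 would ease the departure of the formyl group, and that C5 should accept hydride-like character, though this last idea is probably mistaken, since a hydroxyl hydrogen normally moves as a proton. The forecaster concluded that the barrier would still be that of a four-centre rearrangement. Stable closed-shell products should place the transition state midway. The forecaster expected H4 to move off O4 as that oxygen took on oxyanion-like character, and it expected C8-C5 to lengthen decisively only once the transfer had gone a long way. O4-H4 would therefore change before C8-C5, and the path through the single transition state would run in two stages, hydrogen transfer and then carbon-carbon scission.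

Now the calculation. For all that comes next, the level is B3LYP-D3(BJ)/def2-SVP in the gas phase and the energies are given in electronic energy, unless something else is named; a barrier is counted from the minimum at the reactant end of the path. Charges are IAO charges and bond orders are Wiberg bond orders in the IAO basis.

With H4, O4 and C5 in view, 2% into the stretch of the path in which the bonds change, the electronic energy at B3LYP-D3(BJ)/def2-SVP in the gas phase stands at 30.7 kcal/mol above the minimum at the reactant end of the path; C5-H4 is 1.74 Å long (bond order 0.04), O4-H4 is 0.97 Å long (0.81), C8-C5 is 1.64 Å long (0.85).

Where does the transition state lie? The transition state lies at 42% of the stretch of the path in which the bonds change. The blind forecast that the transition state would be central holds: judged by how far the bond changes have come at the transition state, 54% on average (under 40% early, over 60% late), the transition state is central; the per cent of the stretch says where it lies on the way, which is another measure.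

How high is the barrier? The climb comes out as a 96.1 kcal/mol barrier in electronic energy above the minimum at the reactant end of the path at ωB97M-V/def2-TZVP//B3LYP-D3(BJ)/def2-SVP in the gas phase. The path's own barrier is an 89.9 kcal/mol barrier in electronic energy above the minimum at the reactant end of the path at B3LYP-D3(BJ)/def2-SVP in the gas phase. The blind forecast of 38.0 kcal/mol for the barrier in electronic energy above the minimum at the reactant end of the path at B3LYP-D3(BJ)/def2-SVP in the gas phase was 51.9 kcal/mol too low.

Do O4-H4 and C8-C5 change together or one after the other? The blind forecast that O4-H4 would change before C8-C5 along the path holds: along the path C8-C5 lags behind O4-H4. O4-H4 is half changed at 35% of the stretch of the path in which the bonds change, and C8-C5 is half changed at 51% of that stretch. On the shape of the path, the blind forecast that the path would run in two stages does not hold: the path runs in one stage.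

Turning to C8-C5 and to the former H4 on C5, 78% into the stretch of the path in which the bonds change, the electronic energy at B3LYP-D3(BJ)/def2-SVP in the gas phase stands at 52.9 kcal/mol above the minimum at the reactant end of the path; C5-H4 is 1.12 Å long (bond order 0.87), O4-H4 is 1.83 Å long (0.01), C8-C5 is 1.93 Å long (0.21). The point at 78% of that stretch is not the path's end: its energy stands 57.9 kcal/mol above the minimum at the product end of the path. The step has a reaction energy of -5.0 kcal/mol in electronic energy between the minima at the two ends of the path at B3LYP-D3(BJ)/def2-SVP in the gas phase.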